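`C[C@H](Sc1nc(COc2ccccc2)[c:7]c(OC[CH:8]=[CH2:6])n1)CC`

The two bonds to watch are C8-C7 and C6-C8, in this reaction: `C[C@H](Sc1nc(COc2ccccc2)[c:7]c(OC[CH:8]=[CH2:6])n1)CC>>c12[c:7]([C@H:8](CO1)[CH2:6])c(COc1ccccc1)nc(n2)S[C@@H](C)CC`. C8-C7 is the one bond that forms, and no bond breaks. C6-C8 becomes single. In kind, the step is a five-membered ring closure by an aryl radical on an allyl group.

Now the groups around those atoms. C7 belongs to a six-membered ring with two nitrogens, carries the unpaired electron and has no hydrogen on it. One ring neighbour of C7 bears the phenoxymethyl group, and the other bears the allyl oxygen. C8 is the inner alkene carbon, joined to the methylene group on that oxygen, and C6 is the terminal methylene carbon. In the product, the new ring holds C7, its oxygen-bearing neighbour, the oxygen, the methylene carbon and C8. C6 is a methylene radical attached to C8, outside the new ring.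

How close are C7 and C8 in the transition state, and how much has C6-C8 stretched there? How high does the barrier lie, and where does the step finish in energy?

In the reactant, the alkene shows a C6-C8 separation of 1.32 Å at the path's start. The transition state has a C8-C7 separation of 2.32 Å in the transition state, alongside a C6-C8 distance of 1.34 Å in the transition state. The product has C8-C7 measuring 1.52 Å at the path's product end, alongside a C6-C8 distance of 1.49 Å at the product end.

On to the energies: gas-phase electronic energy is meant, counted from the reactant-side minimum. The source of structures and energies is a neural network potential named OrbMol v2. The computation yields a barrier of 2.6 kcal/mol. For the whole step, it puts a reaction energy of -34.4 kcal/mol between the minima at either end. One starting conformer lies behind the barrier. The potential mimics ωB97M-V/def2-TZVPD.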